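What exactly changes, atom by atom, in `CO[B:8](OC)[CH2:4][CH:6]=[CH2:2].FC(F)C[CH:5]=[O:7]>>CO[B:8](OC)[O:7][C@@H:5](CC(F)F)[CH2:2][CH:6]=[CH2:4]`, and what do its numbers say for a further step like it?

The step drawn here, read from left to right, is an allylboration of an aldehyde.

Two bonds are new on the product side, C2-C5 and B8-O7, and one is gone, C4-B8. Along the allyl chain, C6-C4 rises to a double bond and C2-C6 drops to a single bond. O7-C5 also drops to a single bond.

On the left stand two molecules. In the boron compound, B8 carries two methoxy groups and is joined to C4, the methylene carbon of an allyl group; C4 is bonded to C6, and C6 is double-bonded to C2, a methylene end. In the aldehyde, C5 is double-bonded to O7 and carries one hydrogen and a methylene group, and that methylene group is bonded to a carbon with two fluorines and one hydrogen.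

On the right stands one molecule. B8 is bonded to three oxygens: O7 and those of the two methoxy groups. O7 is bonded to C5, a stereocentre drawn as a single configuration, which carries one hydrogen, the fluorinated chain and C2. C2 is a methylene group bonded to C6, and C6 is double-bonded to C4, a methylene end.

Both levels are run on one set of geometries, from B3LYP-D3(BJ)/def2-SVP; the energies are electronic, in the gas phase; reaction energies are differences between the separate, relaxed molecules of the two sides. From B3LYP-D3(BJ)/def2-SVP to ωB97M-V/def2-TZVP this step's reaction energy goes from -49.0 kcal/mol to -46.4 kcal/mol: the reaction energy shifts by +2.6 kcal/mol. Over 98 counted steps of this class, the median shift is +2.0 kcal/mol, with eight of ten between +0.6 kcal/mol and +2.9 kcal/mol; this step, one of those counted, lies inside that span. With a further step of this class in hand, its reaction energy at B3LYP-D3(BJ)/def2-SVP plus 2.0 kcal/mol stands for the one at ωB97M-V/def2-TZVP; 1.4 kcal/mol is the margin, as far as that span reaches from the median; it is the shift's spread that the margin measures: how near either level comes to the true value is another matter. Applied to this step, the rule turns -49.0 kcal/mol into -47.0 kcal/mol (plus 2.0 kcal/mol); the calculation at ωB97M-V/def2-TZVP has -46.4 kcal/mol; the difference, 0.6 kcal/mol, is inside the margin.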